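Bonds to make and break in `CC/[CH:7]=[S+:2]/[O-:4].COC(=O)[C:5]#[C:9]C(F)(F)F>>CC[C@H:7]1[S:2][O:4][C:9](C(F)(F)F)=[C:5]1C(=O)OC`: C7-C5 and O4-C9 have to form, C7-S2 drops to a single bond, and C5-C9, drawn triple on the left, is drawn double on the right.

Now the atoms, so I can redraw this from memory. One molecule brings a three-atom chain: C7, S2, O4, with S2 in the middle. C7 carries an ethyl group and one hydrogen and is double-bonded to S2. S2 has a formal positive charge, O4 a formal negative charge. The other molecule brings the two alkyne carbons. C5 carries the methyl ester group and C9 carries the trifluoromethyl group.

The pairing is worth writing down carefully: the carbon end of the chain goes onto C5, the alkyne carbon with the ester, and the oxygen end goes onto C9, the alkyne carbon with the trifluoromethyl group. Both ends of the chain are then tied to the same two-carbon unit, so a ring closes. Walking round the product: C7, S2, O4, C9, C5, back to C7, a ring of five atoms as drawn. The formal charges are gone there, S2 is bonded to C7 and O4 by single lines, and the ring's double bond lies between C5 and C9. C7 is now a stereocentre, with ethyl, hydrogen, S2 and C5 on it.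

C7-C5 and O4-C9 form in the same step. At the saddle point the reacting atoms form a ring of five atoms. How high is the climb to it?

No structure was relaxed in a solvent: each number there rests on single points at the gas-phase geometries and is set against the gas phase; energies are electronic, at B3LYP-D3(BJ)/def2-SVP, the barrier counted from the complex of the two partners; 0.5 kcal/mol or less counts as about the same. The calculation gives the step a barrier of 10.6 kcal/mol in the gas phase. With the conductor-like model, acetonitrile raises the barrier by 0.3 kcal/mol; toluene raises it by 0.1 kcal/mol: both count as about the same as in the gas phase. The ester group on C5 and the trifluoromethyl group on C9 come through the step intact. With SMD, acetonitrile leaves the barrier unchanged to the tenth of a kcal/mol; toluene leaves it unchanged to the tenth of a kcal/mol: both count as about the same as in the gas phase. The conductor-like model and SMD lie within 0.5 kcal/mol of each other in the barrier, for each solvent. By charge is meant the IAO charge.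

The labelled atoms are C7, S2 and O4 of the three-atom chain and C5 and C9 of the alkyne; at them C7-C5 and O4-C9 form, C7-S2 drops to a single bond, and C5-C9 goes from triple to double as drawn. The labelled atoms bear 0.37 e less charge, whatever its sign, at the transition state than at the reactant end of the path. Take 100 steps computed alike whose labelled atoms bear over 0.10 e less charge, signs aside, at the transition state: acetonitrile in the conductor-like model lowers the barrier in 31 of them, leaves it about the same in 35 and raises it in 34; this step is among the 35 with about the same barrier; in SMD acetonitrile leaves this step's barrier about the same.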